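Groups next to the reacting atoms first, straight from the drawing: `C[C:5](=[O:2])[CH:1]=[C:6]=[O:10].c1coc([C:4]#[CH:3])c1>>C[c:5]1[o:2][c:4](-c2ccco2)[cH:3][c:6](=[O:10])[cH:1]1`. As drawn, from left to right, this step is a [4+2] cycloaddition of an alpha-oxoketene with an alkyne to a 4H-pyran-4-one.

In `C[C:5](=[O:2])[CH:1]=[C:6]=[O:10]`, C5 bears a methyl group and is double-bonded to O2, its carbonyl oxygen. C5 is also tied to C1, a carbon with one hydrogen, and C1 is double-bonded to C6, the ketene carbon, which holds O10 by a double bond. So the chain O2, C5, C1, C6 is the four-atom part of the new ring, with O10 attached to C6 outside that chain.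

In `c1coc([C:4]#[CH:3])c1`, the alkyne is terminal: C3 carries one hydrogen, and C4 carries the furan ring through the furan carbon next to the furan oxygen. The furan ring and the methyl group are drawn the same on both sides of the arrow.

Two bonds form, and they join the ends of the two molecules: O2-C4 is a new bond from the carbonyl oxygen to the furan-bearing alkyne carbon, and C6-C3 is a new bond from the ketene carbon to the terminal alkyne carbon. Along the chain the double bonds shift: O2-C5 drops to a single bond, C1-C6 drops to a single bond, and C5-C1 rises to a double bond. The alkyne bond C4-C3 drops from triple to double.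

The product is a six-membered ring of O2, C4, C3, C6, C1 and C5, with the ring oxygen O2 between C5, which bears the methyl group, and C4, which bears the furan ring; C6 bears O10 as the ring carbonyl, and C3 and C1 each keep one hydrogen.

Both barriers are electronic energies in the gas phase, counted from the separated molecules, on geometries from B3LYP-D3(BJ)/def2-SVP. Between B3LYP/def2-SVP and B3LYP-D3(BJ)/def2-SVP this step's barrier moves by -5.8 kcal/mol: from 14.5 kcal/mol to 8.7 kcal/mol. Over 127 steps of the class, computed alike, that change has a median of -6.0 kcal/mol; its middle eight tenths run from -6.9 kcal/mol to -5.2 kcal/mol: this step lies inside that span. A next step of this class computed alike: its barrier at B3LYP/def2-SVP plus the class's median, give or take 0.9 kcal/mol, is what to expect at B3LYP-D3(BJ)/def2-SVP: it held in eight of ten or more of these steps. For this step too the sum came within the allowance: 8.5 kcal/mol, 0.2 kcal/mol from its barrier at B3LYP-D3(BJ)/def2-SVP; with nothing added the two barriers lie 5.8 kcal/mol apart; this step is itself among the 127 steps counted. B3LYP-D3(BJ)/def2-SVP puts this step's barrier too low: on the same geometries ωB97M-V/def2-TZVP gives 17.3 kcal/mol.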